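Look at the bonds to be made and broken in `CC(=O)[CH:6]=[N+:2]=[N-:5].CCC[C:9]#[N:8]>>CCC[C:9]1=[N:8][N:5]=[N:2][C@H:6]1C(C)=O`: C6-C9 and N5-N8 have to form, and no bond has to break outright. As drawn, from left to right, this step is a 1,3-dipolar cycloaddition of a diazo compound to a nitrile.

What are the two molecules? On the left you have `CC(=O)[CH:6]=[N+:2]=[N-:5]`, the diazo compound, with a chain of three atoms: C6, N2 and N5. C6 is a carbon bearing one hydrogen and an acetyl group, and a double bond joins it to N2. N2 carries the formal positive charge, and a second double bond joins it to N5, the terminal nitrogen, which carries the formal negative charge. The other molecule is `CCC[C:9]#[N:8]`, the nitrile. Its carbon, C9, bears a propyl chain, and a triple bond joins it to N8, a terminal nitrogen with no other substituent.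

Which ends meet? Read the labels: C6, the carbon end of the diazo chain, bonds to C9, the carbon of the nitrile, and N5, the nitrogen end, bonds to N8. In the same step, C6-N2 drops to a single bond and C9-N8 drops to a double bond.

And what do you get? The product is `CCC[C:9]1=[N:8][N:5]=[N:2][C@H:6]1C(C)=O`, with a new five-membered ring of C6, C9, N8, N5 and N2 that carries no formal charges. C9 now bears the propyl chain and a double bond to N8, while C6 bears its hydrogen and its acetyl group and is drawn as a stereocentre.

Electronic energies in the gas phase, barriers from the separated molecules; both levels on geometries from B3LYP-D3(BJ)/def2-SVP. From B3LYP/def2-SVP to B3LYP-D3(BJ)/def2-SVP this step's barrier goes from 29.3 kcal/mol to 21.5 kcal/mol: by -7.8 kcal/mol. Of its class 44 steps are computed alike: for them that move has a median of -6.6 kcal/mol, and eight of ten lie between -8.7 kcal/mol and -5.2 kcal/mol: this step lies inside that span. The barrier at B3LYP/def2-SVP with the class's median added came within 2.1 kcal/mol of the barrier at B3LYP-D3(BJ)/def2-SVP in eight of ten or more of these steps: allow for as much on a next step of the class. On this step itself 29.3 kcal/mol with the median added gives 22.7 kcal/mol, 1.2 kcal/mol from the 21.5 kcal/mol at B3LYP-D3(BJ)/def2-SVP: within that allowance; without the median added the miss is 7.8 kcal/mol; this step is one of the 44 steps counted.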